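Notes to self, working up from the drawing. One molecule is `C/[N+:7]([CH2-:6])=[CH:2]/c1ccc([N+](=O)[O-])cc1`. Its reacting ends are C2 and C6, with N7 between them. C2 carries one hydrogen and the nitrophenyl ring. C6 is a bare methylene with a formal minus charge. N7 holds a methyl group and the formal plus charge, and it is double-bonded to C2 as drawn. The other molecule is `Cl[C:4]#[CH:1]`. Its triple bond runs between C4, which bears the chlorine, and C1, which bears a hydrogen. Each molecule offers two different carbons, so two pairings are possible.

One pairing is `C/[N+:7]([CH2-:6])=[CH:2]/c1ccc([N+](=O)[O-])cc1.Cl[C:4]#[CH:1]>>C[N:7]1[CH2:6][C:4](Cl)=[CH:1][C@H:2]1c1ccc([N+](=O)[O-])cc1`. Here C2-C1 and C6-C4 form. The aryl carbon meets the terminal alkyne carbon, and this is the substituted carbon at unsubstituted carbon path. The other pairing is `C/[N+:7]([CH2-:6])=[CH:2]/c1ccc([N+](=O)[O-])cc1.Cl[C:4]#[CH:1]>>C[N:7]1[CH2:6][CH:1]=[C:4](Cl)[C@@H:2]1c1ccc([N+](=O)[O-])cc1`. Here C2-C4 and C6-C1 form. The aryl carbon meets the chlorine-bearing carbon, and this is the substituted carbon at substituted carbon path. On both paths the triple bond between C1 and C4 drops to a double bond, and the double bond between C2 and N7 drops to a single bond. The products are the isomers `CN1CC(Cl)=C[C@H]1c1ccc([N+](=O)[O-])cc1` and `CN1CC=C(Cl)[C@@H]1c1ccc([N+](=O)[O-])cc1`.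

What would one expect from the structures alone? The forecaster reasoned that the nitrophenyl group would pull charge and the highest occupied orbital density away from C2. It reasoned that the largest frontier coefficient would then sit at C6. The forecaster thought, probably mistakenly, that the chlorine lone pair would polarise the empty pi orbital toward C1 (such donation tends to polarise it toward C4), and on that premise it thought that C1 would be the stronger electrophilic site. The forecaster argued that the best match should pair C6 with C1 and C2 with C4. It judged that chlorine beside the aryl carbon would oppose this pairing only weakly. The forecaster expected that the substituted carbon at substituted carbon path would have the lower barrier.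

For all the energies from here on, the level is ωB97M-V/def2-TZVP//B3LYP-D3(BJ)/def2-SVP in the gas phase, the energies are given in electronic energy and a barrier is counted from the separated molecules, unless something else is named. The blind forecast that the substituted carbon at substituted carbon path would have the lower barrier does not hold: the barrier in electronic energy above the separated molecules at ωB97M-V/def2-TZVP//B3LYP-D3(BJ)/def2-SVP in the gas phase on the substituted carbon at substituted carbon path, 2.0 kcal/mol, and that on the substituted carbon at unsubstituted carbon path, 2.3 kcal/mol, are about the same.

Now the two transition states, bond by bond. A note on the measure: by bond order is meant the Wiberg bond order in the IAO basis, at B3LYP-D3(BJ)/def2-SVP. Take the path that ties the aryl carbon to the terminal alkyne carbon: C2-C1 has covered 17% of the way to its product bond order at the transition state of the substituted carbon at unsubstituted carbon path, and C6-C4 has covered 22% of the way to its product bond order. The other path ties the aryl carbon to the chlorine-bearing carbon: C2-C4 has covered 16% of the way to its product bond order at the transition state of the substituted carbon at substituted carbon path, and C6-C1 has covered 21% of the way to its product bond order. Reading those two bonds against each other, C6-C1 and C2-C4 are about equally far along at the transition state of the substituted carbon at substituted carbon path. The transition state is early in both paths. Side by side, the two paths are about the same in the mean share of their change in bond order that the two forming bonds have made and the synchronicity, all at the transition state. What differs is the placement of the chlorine: C4 ends up bonded to C6 on one path and to C2 on the other.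

For the gap between the two barriers, the barrier in electronic energy above the separated molecules at ωB97M-V/def2-TZVP//B3LYP-D3(BJ)/def2-SVP in the gas phase of the substituted carbon at unsubstituted carbon path and that of the substituted carbon at substituted carbon path lie 0.3 kcal/mol apart, which counts as about the same. The substituted carbon at substituted carbon path and the substituted carbon at unsubstituted carbon path lie too close to name a winner. Over to the products: the reaction energy in electronic energy between the separate, relaxed molecules of the two sides at ωB97M-V/def2-TZVP//B3LYP-D3(BJ)/def2-SVP in the gas phase on the substituted carbon at substituted carbon path, -91.1 kcal/mol, and that on the substituted carbon at unsubstituted carbon path, -90.7 kcal/mol, are about the same. A final look at the barrier pair: the barrier in electronic energy above the separated molecules at B3LYP-D3(BJ)/def2-SVP in the gas phase on the substituted carbon at substituted carbon path, -0.2 kcal/mol, and that on the substituted carbon at unsubstituted carbon path, 0.6 kcal/mol, are about the same.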